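`CC(C)/[CH:6]=[CH:3]/[CH2:7][SiH3:5]`

Si5-C6 forms and Si5-C7 breaks, which moves the silyl group from one end of the three-carbon unit C7, C3, C6 to the other. In the same step, C7-C3 rises to a double bond and C3-C6 drops to a single bond. Those are the four bond changes to keep track of; every other bond stays as drawn.

The reactant is `CC(C)/[CH:6]=[CH:3]/[CH2:7][SiH3:5]`. C6 and C3 share the double bond, which is drawn trans, and each of them carries one hydrogen. C6 also carries an isopropyl group, the only carbon substituent on the three-carbon unit. C3, the middle carbon, is bonded to C6 and C7 and has no substituent. C7 is a methylene carbon standing between C3 and silicon. Si5 has three hydrogens, and C7 is its only carbon neighbour. So the silicon starts on the methylene end, and the carbon it has to reach is the one with the isopropyl group.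

The product is `CC(C)[C@H:6]([CH:3]=[CH2:7])[SiH3:5]`. C6 is now a saturated carbon with four different groups on it: a hydrogen, the isopropyl group, the silyl group and the vinyl group made up of C3 and C7. That makes C6 a stereocentre, drawn with one definite configuration; the reactant has no stereocentre. The isopropyl group stays on C6 throughout and now shares that carbon with silicon. C7 ends up as the methylene end of a terminal alkene, with the two hydrogens it started with, and C3 keeps its one hydrogen. The silyl group keeps its three hydrogens. Reactant and product are isomers, each with six carbons, one silicon and fourteen hydrogens.

For this reaction's class there is a card, counted over 33 reactions that we computed ourselves; as drawn, each is a 1,3-silyl shift of an allylsilane, and each has a path that joins its two ends; all of them start from an (E)- or (Z)-3-substituted allylsilane with three hydrogens on silicon, an (E)-3-substituted allyldimethylsilane, or an (E)-crotylsilane with two hydrogens and an aryl or tert-butyl group on silicon; the card was counted without this reaction, of which the same holds. At ωB97M-V/def2-TZVP//B3LYP-D3(BJ)/def2-SVP in the gas phase, all energies are electronic; a barrier counts from the minimum at the reactant end of the path. On the card the middle eight tenths of the barriers run from 45.4 kcal/mol to 49.9 kcal/mol, around a median of 47.1 kcal/mol: that median is the estimate for this reaction. With each member left out in turn, the median of the others misses its barrier by 1.8 kcal/mol on the mean and comes within two kcal/mol for 76% of them. This reaction's calculated barrier is 48.8 kcal/mol. That lies inside the span of the card's middle eight tenths. At 1.7 kcal/mol too low, the estimate's miss is about as large as the card's mean error of 1.8 kcal/mol. At the saddle point, for Si5-C6 the card's middle eight tenths run from 2.29 Å to 2.40 Å; the median of all, 2.36 Å, is the estimate; the calculated length, 2.31 Å, lies 0.05 Å from it; for Si5-C7 the card's middle eight tenths run from 2.33 Å to 2.49 Å; the median of all, 2.37 Å, is the estimate; the calculated length, 2.32 Å, lies 0.05 Å from it. Judged by how far the bond changes have come, the transition state is central.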